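Student: Which number is "the barrier" of this step, when one saddle point comes with several?

Tutor: Start from the bonds, with the step as drawn in front of you: `C[C:3]([CH:1]=[CH2:9])=[CH2:4].O=C1C=C(Br)C(=O)[CH:2]=[CH:5]1>>C[C:3]1=[CH:1][CH2:9][C@@H:5]2C(=O)C=C(Br)C(=O)[C@@H:2]2[CH2:4]1`. C9-C5 forms and C4-C2 forms, and those are the two new bonds. C5-C2 drops to a single bond, C9-C1 drops to a single bond, C3-C4 drops to a single bond, and C1-C3 rises to a double bond. The reacting atoms form a ring of six atoms at the transition state, and that transition state is exo. As drawn, from left to right, this step is a Diels-Alder reaction.

Two things are open from here. How high does the saddle point stand above the two molecules? And what becomes of that height as we go from one kind of energy to the next?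

Let us fix the convention for the first answer: the level is ωB97M-V/def2-TZVP//B3LYP-D3(BJ)/def2-SVP in the gas phase and the energies are given in electronic energy, unless something else is named; a barrier is counted from the separated molecules. On that footing, the calculation gives the step a 15.7 kcal/mol barrier in electronic energy above the separated molecules at ωB97M-V/def2-TZVP//B3LYP-D3(BJ)/def2-SVP in the gas phase.

Now take the kinds of energy one at a time. With zero-point energy, the step has a 17.0 kcal/mol barrier in electronic energy with zero-point energy above the separated molecules at ωB97M-V/def2-TZVP//B3LYP-D3(BJ)/def2-SVP in the gas phase. Going from electronic energy to electronic energy with zero-point energy at B3LYP-D3(BJ)/def2-SVP in the gas phase raises the barrier, counted from the separated molecules, by 1.3 kcal/mol.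

The enthalpy of activation is the enthalpy of the saddle point minus that of the separated molecules, which means the electronic difference plus the zero-point and thermal terms. For enthalpy, the step shows a 16.5 kcal/mol barrier in enthalpy above the separated molecules at ωB97M-V/def2-TZVP//B3LYP-D3(BJ)/def2-SVP in the gas phase. Going from electronic energy to enthalpy at B3LYP-D3(BJ)/def2-SVP in the gas phase moves the barrier, counted from the separated molecules, by 0.8 kcal/mol, which counts as about the same.

Free energy comes next, and the harmonic treatment places the step at a 29.6 kcal/mol barrier in free energy (harmonic, 1 atm) above the separated molecules at ωB97M-V/def2-TZVP//B3LYP-D3(BJ)/def2-SVP in the gas phase. Going from electronic energy to free energy (harmonic, 1 atm) at B3LYP-D3(BJ)/def2-SVP in the gas phase raises the barrier, counted from the separated molecules, by 13.9 kcal/mol.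

What about the treatment of the low modes? With low modes after Grimme, the step stands at a 30.7 kcal/mol barrier in free energy (low modes after Grimme, 1 atm) above the separated molecules at ωB97M-V/def2-TZVP//B3LYP-D3(BJ)/def2-SVP in the gas phase.

Then comes the standard state, so keep that treatment of the low modes and read the step again. Here you get a 28.8 kcal/mol barrier in free energy (low modes after Grimme, 1 M) above the separated molecules at ωB97M-V/def2-TZVP//B3LYP-D3(BJ)/def2-SVP in the gas phase. Going from electronic energy to free energy (low modes after Grimme, 1 M) at B3LYP-D3(BJ)/def2-SVP in the gas phase raises the barrier, counted from the separated molecules, by 13.1 kcal/mol.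

And where does the step lead? The step has a reaction energy of -42.0 kcal/mol in electronic energy between the minima at the two ends of the path at ωB97M-V/def2-TZVP//B3LYP-D3(BJ)/def2-SVP in the gas phase. It also has a reaction energy of -38.1 kcal/mol in electronic energy between the minima at the two ends of the path at B3LYP-D3(BJ)/def2-SVP in the gas phase.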